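Bonds to track in `CC(C)Oc1ccc(-[c:5]2[n:9][n:3][n:7](C)[n:6]2)o1>>CC(C)Oc1ccc([C:5]#[N+:6][N-:7]C)o1.[N:9]#[N:3]`: C5-N9 and N7-N3, the two that are gone on the product side. The step drawn here, read from left to right, is a loss of dinitrogen from a 2-substituted tetrazole to a nitrile imine.

Note to self: read the reactant first. It is one neutral molecule with two rings in it. The tetrazole is the five-membered ring, four nitrogens and one carbon, in the sequence C5, N9, N3, N7, N6. The second ring is a furan, attached to C5 through one of the two carbons next to the furan oxygen. The other carbon next to that oxygen carries an isopropoxy group. N7 bears the methyl group, and that is the ring nitrogen with three bonds to other heavy atoms: N3, N6 and the methyl carbon.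

Now the right-hand side, which has two molecules. With C5-N9 and N7-N3 gone, N9 and N3 are bonded to each other alone, and that pair is dinitrogen, drawn with a triple bond. No atom pair that was apart in the reactant is joined in the products, so the drawing shows no new connection anywhere. The larger fragment is open-chain at the reacting atoms: C5, N6 and N7 form a chain with C5 and N7 as its ends. C5-N6 is drawn as a triple bond. N6 has a formal positive charge and N7 a formal negative charge, and the two cancel, leaving that molecule neutral overall.

Geometries, harmonic frequencies and energies are all computed at B3LYP-D3(BJ)/def2-SVP in the gas phase; both reaction energies are taken between the separate, relaxed molecules of the two sides, the reactant side's energy being taken off the product side's; in this class one molecule becomes two. The correction of this step is -5.3 kcal/mol: its reaction energy is 22.9 kcal/mol in electronic energy and 17.6 kcal/mol with zero-point energy. The correction is a change in zero-point energy, the energy that every vibration keeps even at absolute zero: where one molecule splits, some of its vibrations turn into translation and rotation of the two parts, which takes from the product side's zero-point energy. Whatever the class, over 8,144 computed steps in which one molecule becomes two, the largest with 24 non-hydrogen atoms, -3.8 kcal/mol is the median correction, and from -5.0 kcal/mol to -2.4 kcal/mol lie four in five; so a step of no known class is estimated by its electronic reaction energy less 3.8 kcal/mol, with 1.4 kcal/mol as the margin. In this class by itself 274 steps are counted: a median correction of -5.2 kcal/mol, with four in five from -5.4 kcal/mol to -4.8 kcal/mol; this step's own correction lies inside that range. To estimate the reaction energy with zero-point energy of a further step of this class, take 5.2 kcal/mol off its electronic reaction energy and allow 0.4 kcal/mol (how far that range reaches from its median); a margin here is on the correction alone, not on the reaction energy's own accuracy. Worked on this step, the rule by the count of molecules gives 19.1 kcal/mol; computed: 17.6 kcal/mol; 1.5 kcal/mol apart, outside the count's margin of 1.4 kcal/mol. The class's rule yields 22.9 kcal/mol less 5.2 kcal/mol, that is 17.7 kcal/mol, and leaves 0.1 kcal/mol to the computed 17.6 kcal/mol: inside the class's margin of 0.4 kcal/mol; on this step the class's rule is the closer of the two.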